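The step as drawn is `COC(=O)c1ccc(/[C:5]([CH:3]=[CH2:8])=[CH:1]/[CH:9]=[C:4]=O)cc1>>COC(=O)c1ccc([C:5]2=[CH:3][CH2:8][C:4](=O)[CH:9]=[CH:1]2)cc1`. As drawn, from left to right, this step is a six-electron ring closure of a dienylketene to a cyclohexa-2,4-dienone.

On the left, `[CH2:8]=[CH:3]/[C:5](=[CH:1]\[CH:9]=[C:4]=O)c1ccc(C(=O)OC)cc1` is an open chain with a reacting carbon at each end. C4 is the ketene carbon, bonded to the ketene oxygen and to C9, which bears one hydrogen. C8 is the methylene end of a vinyl group, double-bonded to C3, and C3 bears one hydrogen. C3 is attached to C5, and C5 also bears a benzene ring with a methyl ester at the opposite position. C5 is double-bonded to C1, a carbon with one hydrogen, and C1 is joined to C9. The drawing puts C3 and C9 on the same side of the C1-C5 double bond, with the benzene ring across from C9.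

The one new bond is C4-C8, and it closes a six-membered carbon ring containing C1, C3, C4, C5, C8 and C9. C3-C8 drops to a single bond, C1-C5 drops to a single bond, and C4-C9 drops to a single bond. C5-C3 rises to a double bond, and C9-C1 rises to a double bond. In the product `COC(=O)c1ccc([C:5]2=[CH:3][CH2:8][C:4](=O)[CH:9]=[CH:1]2)cc1`, C4 is a ketone carbon bonded to C8 and C9, C8 is a ring methylene with two hydrogens, and the benzene ring sits on C5.

The level is B3LYP-D3(BJ)/def2-SVP throughout, and the kind of energy is electronic; barriers are heights above the minimum at the reactant end of the path; the geometries are those optimised in the gas phase, and a solvent model enters by single-point energies on them. For this step a barrier of 6.8 kcal/mol in the gas phase stands beside one of 6.3 kcal/mol in a conductor-like polarizable continuum model of acetonitrile: a change of -0.5 kcal/mol. With 67 steps of this class counted, eight of ten shifts lie from -0.5 kcal/mol to -0.1 kcal/mol, around a median of -0.4 kcal/mol; this step, itself counted, lies at the lower edge of that span. If a further step of this class is in question, the estimate of the barrier in the conductor-like model of acetonitrile is the value in the gas phase less 0.4 kcal/mol, in most cases within 0.3 kcal/mol (so far does the span reach from its median); such a margin leaves the continuum model's own error aside; at 0.3 kcal/mol the margin is over half of the median's 0.4 kcal/mol: the rule says which way the barrier shifts rather than how far. On the present step 6.8 kcal/mol less 0.4 kcal/mol comes out at 6.4 kcal/mol, and the calculation in the conductor-like model of acetonitrile has 6.3 kcal/mol, a distance of 0.1 kcal/mol, inside the margin; without the 0.4 kcal/mol of the rule the gap is 0.5 kcal/mol.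

How often such an estimate holds was counted on some computed cases of the class; for further cases it may hold less often.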